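`c1cc[c:4]([O:6]/[CH:1]=[N:7]/C2CCCC2)cc1>>c1cc[c:4]([N:7](C2CCCC2)[CH:1]=[O:6])cc1`

`Fc1ccccc1/[N:7]=[CH:1]/[O:6][c:4]1ccccc1>>Fc1ccccc1[N:7]([CH:1]=[O:6])[c:4]1ccccc1`

The pair shown is made of two reactions of a single class: from left to right as drawn, a Chapman rearrangement each time.

The single change between the two structures is the group on N7: a cyclopentyl group in the cyclopentyl member, a 2-fluorophenyl group in the 2-fluorophenyl member. Each reaction has one molecule on its left-hand side and one on its right-hand side. On the left-hand side of both members, an unsubstituted phenyl ring is bound through its carbon C4 to O6, and O6 is bound to C1, a carbon bearing one hydrogen. C1 is joined to N7 by a double bond. On the right-hand side stands a formamide, in which C1 carries the hydrogen and N7 bears three groups: C1, the phenyl ring through C4, and the varied group. The right-hand side has the C4-N7 bond, which is absent on the left-hand side, and the C4-O6 bond is gone. C1-N7 drops to a single bond, and O6-C1 rises to a double bond. These changes are the same in the two members. The varied group sits directly on N7, an atom whose bonds change, on each side of each reaction. On the left-hand side N7 has C1 as its other neighbour; on the right-hand side it has C1 and C4. The cyclopentyl group is a saturated ring of five carbons, attached through one of them. In the 2-fluorophenyl member, the fluorine stands further off, on the ring carbon next to the one attached to N7.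

The four reaction energies are electronic energies, computed at B3LYP-D3(BJ)/def2-SVP; two reaction energies within 1.0 kcal/mol of each other are too close to call; otherwise the more negative one is named as the lower; both reaction energies are defined alike: the difference between the reactant and the product, each at its lowest located minimum, with the left-hand side subtracted; reactants and products keep their gas-phase structures, and the solvent model is applied to these in a single-point calculation.

Taken in the gas phase, the reaction energy is -19.8 kcal/mol in the cyclopentyl member's case and -17.3 kcal/mol in the 2-fluorophenyl member's: a difference of 2.5 kcal/mol, and the cyclopentyl member lies lower.

The cyclopentyl member has a reaction energy of -21.0 kcal/mol in a conductor-like polarizable continuum model of toluene, the 2-fluorophenyl member one of -18.4 kcal/mol: the cyclopentyl member is lower in reaction energy by 2.6 kcal/mol.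

On paper, the 2-fluorophenyl member's reaction forwards and the cyclopentyl member's backwards add up to an exchange, whose energy is the 2-fluorophenyl member's reaction energy less the cyclopentyl member's.

The cyclopentyl member's reaction energy shifts by -1.2 kcal/mol between the gas phase and the conductor-like model of toluene; the 2-fluorophenyl member's shifts by -1.1 kcal/mol; with its sign, the difference is +2.5 kcal/mol before and +2.6 kcal/mol after the change, 0.1 kcal/mol apart.

For this class the count runs over 178 pairs, which draw on 132 reactions: a pair's difference changes by a median of 0.2 kcal/mol, against 0.7 kcal/mol for a reaction energy alone, both as sizes; in eight pairs out of ten the change is 0.5 kcal/mol or less; 67 pairs can be ranked in the gas phase, and in the conductor-like model of toluene the ranking is unchanged in 53, reversed in none and lost, as too close, in 14; this pair is part of that count.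

For a pair of the class that was not counted, estimate the difference in the conductor-like model of toluene by the one in the gas phase; eight times out of ten the two lie within 0.5 kcal/mol; the lower member stays the lower in 53 of 67 pairs that can be ranked; for a single reaction energy the median shift is 0.7 kcal/mol, two times the difference's 0.2 kcal/mol or more; the accuracy of the continuum model is not what these counts test.

Carried over unchanged, this pair's difference would be off by 0.1 kcal/mol, within the 0.5 kcal/mol allowed; and the cyclopentyl member keeps the lower reaction energy from the gas phase to the conductor-like model of toluene.

How often such an estimate holds was counted on some computed cases of the class; for further cases it may hold less often.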